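Let us start with what the forecaster could see and what it could not: it had the drawn structures, the bonds that change, the level and the medium in front of it, and it had no number of the calculation. We put the same reaction on the board: `O=[CH:1]/[CH:9]=[N:8]/O>>O=[C:1]=[CH:9][NH:8]O`. Reading from left to right, H1 leaves C1 and arrives on N8. C1-H1 breaks and N8-H1 forms. C1-C9 rises to a double bond, and C9-N8 drops to a single bond. The oxygen on C1 and the hydroxy group on N8 stay where they are. The reacting atoms are C1, C9, N8 and H1, and at the transition state they form a ring of four atoms.

Now we follow the forecaster's reasoning from these drawings. It reasoned that no second molecule was there to relay the hydrogen. The forecaster thought that a shift across a single atom would be disfavoured electronically and geometrically. It argued that the hydroxy group would lower the basicity of N8 by induction. The forecaster reasoned that the conjugated reactant would give up part of its delocalization, and it expected the product to lie above the reactant. The forecaster concluded that an uphill step would have a late transition state. It pictured both partial bonds within one common range of distances. It expected C1-H1 at the long end of that range, and it expected N8-H1 at the short end. The forecaster judged that an unassisted and uphill shift would be costly, and it guessed a single figure for the barrier.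

Now we turn to the calculation, and we agree on a convention for the board: unless something else is named, an energy here is an electronic energy at M06-2X/def2-TZVP on geometries from B3LYP-D3(BJ)/def2-SVP in the gas phase, and a barrier is counted from the minimum at the reactant end of the path. For the overall balance of the step we write down a 17.1 kcal/mol reaction energy in electronic energy between the minima at the two ends of the path at M06-2X/def2-TZVP//B3LYP-D3(BJ)/def2-SVP in the gas phase. For the climb itself, the calculation gives a barrier of 77.5 kcal/mol in electronic energy above the minimum at the reactant end of the path at M06-2X/def2-TZVP//B3LYP-D3(BJ)/def2-SVP in the gas phase; the blind forecast of 62.0 kcal/mol for the barrier in electronic energy above the minimum at the reactant end of the path at M06-2X/def2-TZVP//B3LYP-D3(BJ)/def2-SVP in the gas phase lies 15.5 kcal/mol under the calculated value.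

What happens between the two ends? The path runs in one stage. We take the breaking bond to begin with, and the optimised structures carry C1-H1 measuring 1.12 Å at the reactant end of the path. Next comes C1-H1 measuring 1.50 Å at the transition state; the forecast of 1.44 Å for C1-H1 is 0.06 Å shorter than the calculated value and counts as a hit. On the nitrogen side, the computed saddle point has N8-H1 measuring 1.36 Å; the forecast of 1.33 Å for N8-H1 is 0.03 Å shorter than the calculated value and counts as a hit. Then comes N8-H1 measuring 1.02 Å at the product end of the path.

Distances are one way to describe the saddle point, and electron populations and bond orders are another. By bond order is meant the Wiberg bond order in the IAO basis, by charge the IAO charge, at B3LYP-D3(BJ)/def2-SVP. The migrating hydrogen carries 0.10 e on H1 at the reactant end of the path and 0.13 e on H1 at the transition state. On the carbon it leaves, we find 0.24 e on C1 at the reactant end of the path and 0.25 e on C1 at the transition state. The nitrogen that receives it has -0.06 e on N8 at the reactant end of the path and -0.07 e on N8 at the transition state.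

We now write the bond orders around the ring of four atoms. The two bonds to the hydrogen come with a bond order of 0.48 for N8-H1 and a bond order of 0.35 for C1-H1. The carbon and nitrogen backbone has a bond order of 1.40 for C1-C9 and a bond order of 1.31 for C9-N8.

How far has each bond to the hydrogen come? N8-H1 has covered 53% of the way to its product bond order, and C1-H1 has covered 61% of the way to its product bond order. On average the two forming and breaking bonds stand at 57% of their change in bond order. That brings us to the position of the saddle point along the path: the blind forecast that the transition state would be late does not hold: the saddle point is central.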